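Three bonds change in `Cl[Si:5]Cl.C[Si](C)(C)C[SiH3:8]>>C[Si](C)(C)C[SiH2:8][SiH:5](Cl)Cl`: Si5-Si8 forms, Si5-H8 forms and Si8-H8 breaks. The step drawn here, read from left to right, is an insertion of a silylene into the Si-H bond of a hydrosilane. As drawn, Si5 in `Cl[Si:5]Cl` carries two chlorine atoms and no further substituent, while Si8 in `C[Si](C)(C)C[SiH3:8]` carries three hydrogen atoms, H8 among them, and a methylene group that joins it to a silicon atom with three methyl groups. In `C[Si](C)(C)C[SiH2:8][SiH:5](Cl)Cl`, Si5 carries both chlorine atoms, the former H8 and Si8, and Si8 is left with two hydrogen atoms and the methylene group. So H8 has passed from one silicon atom to the other, and the two silicon atoms are now joined. The drawing leaves open how high the energy stands on the way between these structures, where on the path the transition state lies, and how far the changing bonds have come there.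

What follows is electronic energy at B3LYP-D3(BJ)/def2-SVP in the gas phase, with each barrier counted from the complex of the two partners, wherever nothing else is named. By bond order is meant the Wiberg bond order in the IAO basis. The path runs in one stage. Three atoms carry the change: Si5, Si8 and H8. The distances to read are those among them, Si5-Si8 and Si5-H8 for the new bonds, Si8-H8 for the old one. 25% into the stretch of the path in which the bonds change, the electronic energy at B3LYP-D3(BJ)/def2-SVP in the gas phase stands at 4.7 kcal/mol above the complex of the two partners; Si5-Si8 is 2.81 Å long (bond order 0.20), Si5-H8 is 2.05 Å long (0.20), Si8-H8 is 1.52 Å long (0.74).

Where on the path does the transition state lie? The transition state is reached at 72% of the stretch of the path in which the bonds change. How high does it stand? The calculation puts the climb at a 19.8 kcal/mol barrier at B3LYP-D3(BJ)/def2-SVP in the gas phase, in electronic energy, above the complex of the two partners. Beside it stands a 17.6 kcal/mol barrier at ωB97M-V/def2-TZVP//B3LYP-D3(BJ)/def2-SVP in the gas phase, in electronic energy, above the complex of the two partners. What do the three bonds look like at that saddle point? 72% into the stretch of the path in which the bonds change, the electronic energy at B3LYP-D3(BJ)/def2-SVP in the gas phase stands at 19.8 kcal/mol above the complex of the two partners; Si5-Si8 is 2.39 Å long (bond order 0.64), Si5-H8 is 1.67 Å long (0.63), Si8-H8 is 1.81 Å long (0.30). Is this transition state early or late? Early or late is judged here by the bond orders: on average the three forming and breaking bonds have come 65% of their way at the transition state (early under 40%, late over 60%), which makes it late; the place on the way, in per cent of the stretch, is a second measure. And how do the two bonds at H8 compare there? Si5-H8 and Si8-H8 are about equally far along at the transition state.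

The next point to look at shows Si8-H8 beside the two new bonds. 97% into the stretch of the path in which the bonds change, the electronic energy at B3LYP-D3(BJ)/def2-SVP in the gas phase stands at 9.9 kcal/mol above the complex of the two partners; Si5-Si8 is 2.33 Å long (bond order 0.87), Si5-H8 is 1.53 Å long (0.86), Si8-H8 is 2.29 Å long (0.05). The path goes on beyond the point at 97% of that stretch: the energy there is still 40.4 kcal/mol above the minimum at the product end of the path. For the whole step the calculation gives a -30.5 kcal/mol reaction energy at B3LYP-D3(BJ)/def2-SVP in the gas phase, in electronic energy, between the minima at the two ends of the path.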